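How far along its path does the saddle point lie in this step, `CN(C)C(=O)[C@@:9](C)([CH3:7])[O:3][CH:1]=[O:8]>>CN(C)C(=O)[C:9](C)=[CH2:7].[O:3]=[CH:1][OH:8]`, and where does that stand among steps of its kind?

Let us begin with the bonds that have to be made and broken. H7-O8 forms, H7-C7 breaks and C9-O3 breaks, so one new bond appears and two are lost. As drawn, from left to right, this step is an ester pyrolysis (syn elimination of an acid from a carboxylic or carbonic ester). Three further bonds change their order. C7-C9 rises to a double bond, O3-C1 rises to a double bond, and C1-O8 drops to a single bond.

Now let us read the reactant atom by atom. The reactant `CN(C)C(=O)[C:9](C)([CH3:7])[O:3][CH:1]=[O:8]` is a formate ester with a dimethylamide group in the same molecule. C9 is the carbon that carries the ester oxygen O3. It has four groups on it: O3, the carbonyl carbon of the dimethylamide group, and two methyl groups. One of those methyl groups is C7, which bears H7 and two further hydrogens. The other methyl group stands on C9 as well, and none of its bonds is among those that change. On the far side of O3 lies C1, which carries one hydrogen and is doubly bonded to O8. The amide nitrogen carries two methyl groups of its own and sits one carbon away from C9.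

Now follow the atoms through the step. H7 travels from C7 to O8, and C9 parts from O3, so one molecule goes in and two come out. The first product, `[CH2:7]=[C:9](C)C(=O)N(C)C`, is an amide in which C9 keeps its methyl group and its dimethylamide group, and C7 has become a methylene end doubly bonded to C9. That double bond stands directly on the carbonyl carbon of the amide. The second product, `[O:3]=[CH:1][OH:8]`, is formic acid. In it the two oxygens have traded roles: O3 is now the doubly bonded oxygen on C1, and O8 is the one that carries the former H7. At the saddle point the reacting atoms form a ring of six atoms: H7, C7, C9, O3, C1 and O8.

How far a bond has come means the share that it has made of its change in Wiberg bond order between the path's two ends; energies are electronic, at B3LYP-D3(BJ)/def2-SVP, in the gas phase, counted from the minimum at the reactant end of the path. 38.9 kcal/mol up to the saddle point, +9.2 kcal/mol from end to end of the path. At the saddle point H7-O8 measures 1.38 Å (bond order 0.31), H7-C7 measures 1.27 Å (bond order 0.52) and C9-O3 measures 2.19 Å (bond order 0.23). On the mean the three forming and breaking bonds have come 53% of their way at the saddle point; the 68 steps of its class computed alike show a median of 53%, eight of ten between 50% and 55%: this step lies inside that span. These steps split at their median reaction energy, +9.2 kcal/mol: the less uphill half has its saddle points at a median of 52%, the other half at 54%: 2 points apart, the less uphill half the less far along, but step by step the tie is weak (a correlation of +0.36 between reaction energy and progress; under +0.50): in this class the two halves do not part clearly; this step is of the less uphill half. From class to class: of the 116 classes computed alike, the third whose median reaction energies are the most downhill (-107.7 kcal/mol to -31.9 kcal/mol) has its classes' saddle points at a median of 27%, the middle third 40%, the third at the uphill end (-6.0 kcal/mol to +37.8 kcal/mol) 51%; this step's class, at +9.2 kcal/mol, is of the last third; for related steps textbooks know this direction, the more downhill the earlier the saddle point, as the Hammond postulate. In this step's class the bonds have come within 3 points of the class's median in eight of ten or more of the steps: so much to allow for on a next step of the class.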